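Reading the drawing first: `CC/[CH:1]=[N+:6](/C)[O-:2].COC(=O)[CH:4]=[CH2:5]>>CC[C@H:1]1[N:6](C)[O:2][C@H:4](C(=O)OC)[CH2:5]1`. C1 carries an ethyl group and a double bond to N6. N6 carries a methyl group and O2, with a formal plus on N6 and a formal minus on O2. On the other partner, C4 bears the ester group and C5 is a plain methylene end.

As drawn, from left to right, this step is a 1,3-dipolar cycloaddition of a nitrone to an alkene.

C1-C5 and O2-C4 are the new bonds. C1-N6 drops to a single bond, and so does C5-C4. The product ring has five atoms: C1, N6, O2, C4 and C5. The ethyl group stays on C1 and the ester group stays on C4. The saddle point in the calculation is endo, with the ester carbonyl group s-cis to the reacting C4-C5 double bond.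

From the structures, the forecaster reasoned that swapping two pi bonds for two new single bonds should release energy. It expected the weak nitrogen-oxygen single bond in the ring to raise the product's energy. It expected the activated alkene to give a lower barrier than a simple alkene would. It thought that the two partners would lose translational and rotational freedom. The forecaster assumed that the nitrone would have to bend out of planarity, and it judged that both costs would add to the barrier, mistakenly in the case of the lost freedom, which raises a free-energy barrier but not the electronic one forecast here.

So how high is the saddle point? What follows is electronic energy at ωB97M-V/def2-TZVP on geometries from B3LYP-D3(BJ)/def2-SVP in the gas phase, with each barrier counted from the separated molecules, wherever nothing else is named. The calculation gives a barrier of 9.3 kcal/mol at ωB97M-V/def2-TZVP//B3LYP-D3(BJ)/def2-SVP in the gas phase, in electronic energy, above the separated molecules. On the height of this climb, the blind forecast of 14.5 kcal/mol for the barrier in electronic energy above the separated molecules at ωB97M-V/def2-TZVP//B3LYP-D3(BJ)/def2-SVP in the gas phase lies 5.2 kcal/mol over the calculated value.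

Next question: how much does that number hang on the method? On the geometries optimised at B3LYP-D3(BJ)/def2-SVP, the saddle point's and those of the minima on both sides, the barrier in electronic energy above the separated molecules in the gas phase comes to 2.4 kcal/mol at B3LYP-D3(BJ)/def2-SVP, 8.2 kcal/mol at M06-2X/6-311+G(d,p), 6.0 kcal/mol at PBE0-D3(BJ)/def2-TZVP, 4.7 kcal/mol at ωB97X-D/def2-SVP and 9.3 kcal/mol at ωB97M-V/def2-TZVP. Now the shifts, one at a time. First, set against B3LYP-D3(BJ)/def2-SVP, M06-2X/6-311+G(d,p)//B3LYP-D3(BJ)/def2-SVP raises the barrier, counted from the separated molecules, by 5.8 kcal/mol; both barriers are in electronic energy in the gas phase. Second, set against B3LYP-D3(BJ)/def2-SVP, PBE0-D3(BJ)/def2-TZVP//B3LYP-D3(BJ)/def2-SVP raises the barrier, counted from the separated molecules, by 3.6 kcal/mol; both barriers are in electronic energy in the gas phase. Third, set against B3LYP-D3(BJ)/def2-SVP, ωB97X-D/def2-SVP//B3LYP-D3(BJ)/def2-SVP raises the barrier, counted from the separated molecules, by 2.3 kcal/mol; both barriers are in electronic energy in the gas phase.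

Last, where the step leads. The step has a reaction energy of -23.0 kcal/mol at ωB97M-V/def2-TZVP//B3LYP-D3(BJ)/def2-SVP in the gas phase, in electronic energy, between the minima at the two ends of the path. It also has a reaction energy of -16.9 kcal/mol at B3LYP-D3(BJ)/def2-SVP in the gas phase, in electronic energy, between the minima at the two ends of the path. Another figure is a reaction energy of -30.6 kcal/mol at ωB97M-V/def2-TZVP//B3LYP-D3(BJ)/def2-SVP in the gas phase, in electronic energy, between the separate, relaxed molecules of the two sides. The blind forecast of -29.0 kcal/mol for the reaction energy in electronic energy between the separate, relaxed molecules of the two sides at ωB97M-V/def2-TZVP//B3LYP-D3(BJ)/def2-SVP in the gas phase lies 1.6 kcal/mol over the calculated value and counts as a hit.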